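The forecaster saw the drawn reaction, the list of bonds that change, the level and the medium. It saw no number of the calculation. The reaction as drawn is `[H]/N=[C:1](/C)[NH2:3].[H]/[N:9]=[C:4](/C)N>>[H]/N=[C:1](/C)[C:4](C)(N)[NH:9][NH2:3]`. Partner A is `[H]/N=C(/C)N`, which bears C1 and N3, and partner B is `[H]/N=C(/C)N`, which bears C4 and N9.

Read the drawing the way you would read any scheme. Each starting molecule is one carbon carrying a methyl group, an amino group and a doubly bonded nitrogen. In the step, C1-N3 breaks, and N3 moves off C1 to land on N9. N9-N3 forms, and so does C4-C1. C4-N9 drops to a single bond. The reacting atoms C1, N3, N9 and C4 form a ring of four atoms at the transition state. C1 comes out as an imine carbon with its methyl group and a new carbon neighbour. C4 comes out saturated, carrying a methyl group, an amino group, N9 and C1.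

The forecaster reasoned that a nitrogen-nitrogen single bond would replace a strong carbon-nitrogen bond. The forecaster expected a strongly endothermic step. It reasoned that a four-centre transfer of this kind would have no low-lying path. It expected a barrier above the range of ordinary additions and guessed a figure for it. The forecaster reasoned that a strongly endothermic step should have a transition state resembling the product. It expected C4-C1 and N9-N3 to be well on their way and C1-N3 to be much stretched. It guessed a length for each new bond. The forecaster concluded that the transition state would be late.

Now to the calculation, and to energies. Energies are given in electronic energy at M06-2X/def2-TZVP//B3LYP-D3(BJ)/def2-SVP in the gas phase, unless something else is named, and a barrier is counted from the separated molecules. Both partners are the same compound as drawn. Their orbitals are the natural place to start. Partner A has the HOMO of partner A at -6.4 eV at B3LYP-D3(BJ)/def2-SVP and the LUMO of partner A at 1.0 eV at B3LYP-D3(BJ)/def2-SVP. Partner B has the HOMO of partner B at -6.4 eV at B3LYP-D3(BJ)/def2-SVP and the LUMO of partner B at 1.0 eV at B3LYP-D3(BJ)/def2-SVP. The gap from the HOMO of partner A to the LUMO of partner B at B3LYP-D3(BJ)/def2-SVP, 7.4 eV, and the gap from the HOMO of partner B to the LUMO of partner A at B3LYP-D3(BJ)/def2-SVP, 7.4 eV, are about the same.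

What I want to know next is the price of getting both molecules into the shape they need for the reaction. The electronic distortion energy of partner A at B3LYP-D3(BJ)/def2-SVP in the gas phase, 40.3 kcal/mol, is smaller than that of partner B, 43.9 kcal/mol. The climb splits into the cost for each partner and the term between them. The 40.3 kcal/mol of electronic energy to distort partner A, the 43.9 kcal/mol of electronic energy to distort partner B and the electronic interaction energy of 4.2 kcal/mol between them add up to the barrier of 88.4 kcal/mol in electronic energy above the separated molecules at B3LYP-D3(BJ)/def2-SVP in the gas phase. The calculation puts the step at a barrier in electronic energy above the separated molecules at M06-2X/def2-TZVP//B3LYP-D3(BJ)/def2-SVP in the gas phase that comes to 95.2 kcal/mol. The blind forecast of 68.0 kcal/mol for the barrier in electronic energy above the separated molecules at M06-2X/def2-TZVP//B3LYP-D3(BJ)/def2-SVP in the gas phase was 27.2 kcal/mol too low.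

Next come the atoms themselves, one changing bond at a time, beginning with the new carbon-carbon bond. The path ends with C4-C1 at 1.55 Å at the product end of the path, and the transition state shows C4-C1 at 1.76 Å at the transition state. The forecast of 2.15 Å for C4-C1 was 0.39 Å too long.

The new nitrogen-nitrogen bond is the next one to look at. Its final value is N9-N3 at 1.41 Å at the product end of the path, and the optimised structure at the top of the climb has N9-N3 at 1.86 Å at the transition state. The forecast of 1.75 Å for N9-N3 was 0.11 Å too short, which counts as a hit.

That leaves the carbon-nitrogen bond that has to go. The path opens with C1-N3 at 1.38 Å at the reactant end of the path, and the transition state has C1-N3 at 1.54 Å at the transition state.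

Lengths alone make it hard to compare a carbon-carbon bond with a nitrogen-nitrogen bond, so bond orders are the handier measure. The bond orders are of Wiberg's kind, in the IAO basis, at B3LYP-D3(BJ)/def2-SVP. The bond order of C4-C1 at the transition state, 0.63, and that of N9-N3, 0.58, are about the same. The two remaining bonds show C1-N3 with a bond order of 0.83 at the transition state and C4-N9 with a bond order of 1.12.

How far has each change gone? C4-C1 has covered 68% of the way to its product bond order. N9-N3 has covered 56% of the way to its product bond order. C1-N3 has covered 29% of the way to its product bond order. At the transition state, C4-C1 is further along than C1-N3, and N9-N3 is further along than C1-N3 at the transition state. The structure has a synchronicity of 0.78 at the transition state. Along the path the bonds change in one stage. The three forming and breaking bonds have made 51% of their change in bond order on average at the transition state. The blind forecast that the transition state would be late does not hold: the transition state is central.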